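In `FC(F)(F)/[CH:2]=[CH:3]/CCC/[CH:1]=[C:6](\Cl)[CH:9]=[CH2:5]>>FC(F)(F)[C@H:2]1[CH2:5][CH:9]=[C:6](Cl)[C@@H:1]2CCC[C@@H:3]21`, a trifluoromethyl group sits on C2 of the double bond C2-C3, and a chain of three methylene groups runs from C3 to C1, one terminus of the diene C1, C6, C9, C5. A chlorine atom sits on C6, next to C1, and the other terminus, C5, is a methylene end that bears no substituent. As drawn, from left to right, this step is an intramolecular Diels-Alder reaction. Two bonds form, C5-C2 and C1-C3. C2-C3 drops to a single bond, C5-C9 drops to a single bond, C6-C1 drops to a single bond, and C9-C6 rises to a double bond. The product as drawn holds a six-membered ring of C1, C3, C2, C5, C9 and C6, and this ring shares C1-C3 with a five-membered ring that contains the three methylene groups. The chlorine atom ends up on the new ring double bond.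

The saddle point and the minima on both sides were optimised at B3LYP-D3(BJ)/def2-SVP in gas phase, and at that saddle point the ring fusion is cis. Each of the other levels is a single point on those geometries. How high is the barrier at the level of the geometries? How far does the number differ at the other levels, and what does each give for the reaction energy? Unless the sentence names something else, read every energy as electronic energy at B3LYP-D3(BJ)/def2-SVP in the gas phase and every barrier as measured from the reactant at its lowest located minimum. At the level of the geometries, the calculation places the step at a 22.8 kcal/mol barrier above the reactant at its lowest located minimum, in electronic energy at B3LYP-D3(BJ)/def2-SVP in the gas phase. For the step as a whole there is a reaction energy of -35.5 kcal/mol between the reactant and the product, each at its lowest located minimum, in electronic energy at B3LYP-D3(BJ)/def2-SVP in the gas phase.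

The next level keeps the basis set and leaves out the dispersion term. Here the step has a 27.7 kcal/mol barrier above the reactant at its lowest located minimum, in electronic energy at B3LYP/def2-SVP//B3LYP-D3(BJ)/def2-SVP in the gas phase. Its overall balance is a reaction energy of -32.9 kcal/mol between the reactant and the product, each at its lowest located minimum, in electronic energy at B3LYP/def2-SVP//B3LYP-D3(BJ)/def2-SVP in the gas phase. What is the dispersion term's part in the barrier? At B3LYP-D3(BJ)/def2-SVP, in electronic energy, the D3(BJ) dispersion term lowers the barrier, counted from the reactant at its lowest located minimum, by 4.9 kcal/mol.

The following level again has no dispersion term and changes the basis set. The saddle point now stands at a 27.3 kcal/mol barrier above the reactant at its lowest located minimum, in electronic energy at B3LYP/6-31G(d)//B3LYP-D3(BJ)/def2-SVP in the gas phase. The overall balance comes out as a reaction energy of -33.7 kcal/mol between the reactant and the product, each at its lowest located minimum, in electronic energy at B3LYP/6-31G(d)//B3LYP-D3(BJ)/def2-SVP in the gas phase. With B3LYP-D3(BJ)/def2-SVP as the reference, B3LYP/6-31G(d)//B3LYP-D3(BJ)/def2-SVP gives a barrier, counted from the reactant at its lowest located minimum, that is 4.5 kcal/mol higher, in electronic energy in the gas phase.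

Two further functionals remain, each with a larger basis set of its own. The step then shows a 24.7 kcal/mol barrier above the reactant at its lowest located minimum, in electronic energy at M06-2X/6-311+G(d,p)//B3LYP-D3(BJ)/def2-SVP in the gas phase. Beside it stands a reaction energy of -39.0 kcal/mol between the reactant and the product, each at its lowest located minimum, in electronic energy at M06-2X/6-311+G(d,p)//B3LYP-D3(BJ)/def2-SVP in the gas phase. With B3LYP-D3(BJ)/def2-SVP as the reference, M06-2X/6-311+G(d,p)//B3LYP-D3(BJ)/def2-SVP gives a barrier, counted from the reactant at its lowest located minimum, that is 1.9 kcal/mol higher, in electronic energy in the gas phase. The final level in the series brings a 28.4 kcal/mol barrier above the reactant at its lowest located minimum, in electronic energy at ωB97X-D/def2-TZVP//B3LYP-D3(BJ)/def2-SVP in the gas phase. For the whole step it has a reaction energy of -39.2 kcal/mol between the reactant and the product, each at its lowest located minimum, in electronic energy at ωB97X-D/def2-TZVP//B3LYP-D3(BJ)/def2-SVP in the gas phase. With B3LYP-D3(BJ)/def2-SVP as the reference, ωB97X-D/def2-TZVP//B3LYP-D3(BJ)/def2-SVP gives a barrier, counted from the reactant at its lowest located minimum, that is 5.6 kcal/mol higher, in electronic energy in the gas phase.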